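Start with what is drawn on and next to the reacting atoms: `O=[C:5]=[CH:1]Br.FC(F)(F)[CH:7]=[O:3]>>O=[C:5]1[C@@H:1](Br)[C@H:7](C(F)(F)F)[O:3]1`. As drawn, from left to right, this step is a [2+2] cycloaddition of a ketene with a carbonyl compound to a beta-lactone. The ketene here is `O=[C:5]=[CH:1]Br`. Its C1 carries a bromine and a hydrogen, and C1 is joined by a double bond to C5. C5 carries one further atom, an oxygen held by a second double bond, and this oxygen takes on no new partner in the step. The carbonyl partner is `FC(F)(F)[CH:7]=[O:3]`, trifluoroacetaldehyde. Its C7 carries a hydrogen and a trifluoromethyl group, and C7 is joined to O3 by a double bond. O3 carries nothing beyond C7. Each molecule brings a two-atom unit: C1 and C5 from the ketene, C7 and O3 from the aldehyde. The bromine on C1 and the trifluoromethyl group on C7 stand on the two carbons that become neighbours. Two bonds form: C1-C7 joins carbon to carbon, and C5-O3 joins C5 to the aldehyde oxygen. In the same step C1-C5 drops to a single bond and C7-O3 drops to a single bond. Nothing leaves: every atom of both molecules stays in the product. What is new in the product is a four-membered ring of C1, C7, O3 and C5. C5 keeps its outer oxygen as a carbonyl group, C1 bears bromine and hydrogen on a saturated carbon, and C7 bears the trifluoromethyl group, hydrogen and the ring oxygen. C1 and C7 are both drawn as stereocentres, with the configuration written out in `O=C1O[C@@H](C(F)(F)F)[C@@H]1Br`. Counted from the separated molecules: electronic energies, gas phase, geometries from B3LYP-D3(BJ)/def2-SVP throughout. 13.3 kcal/mol at B3LYP-D3(BJ)/def2-SVP, 15.6 kcal/mol at B3LYP-D3(BJ)/def2-TZVP: this step's barrier moves by +2.3 kcal/mol between the two. For that change the class's median is +3.0 kcal/mol over 357 steps computed alike; eight of ten lie between +2.2 kcal/mol and +4.1 kcal/mol; this step lies inside that span. Add the class's median to a barrier at B3LYP-D3(BJ)/def2-SVP: in eight of ten or more of these steps the sum lay within 1.1 kcal/mol of the barrier at B3LYP-D3(BJ)/def2-TZVP; on a next step of the class allow for as much. Held against this step: the sum, 16.3 kcal/mol, lies 0.7 kcal/mol from the barrier at B3LYP-D3(BJ)/def2-TZVP, 15.6 kcal/mol: inside the allowance.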